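Student: How high is the barrier of this step, and how much does that number depend on the level of theory?

Tutor: Look at the ring of six reacting atoms at the saddle point of `Br/[CH:4]=[CH:1]/[CH:5]=[CH2:2].C[C:6](C(=O)C(F)(F)F)=[CH2:7]>>C[C@@:6]1(C(=O)C(F)(F)F)[C@H:4](Br)[CH:1]=[CH:5][CH2:2][CH2:7]1`. Four of those atoms, C4, C1, C5 and C2, come from `[CH2:2]=[CH:5]/[CH:1]=[CH:4]/Br`, in which bromine sits on C4 and C2 is a methylene end. The other two, C6 and C7, come from `[CH2:7]=[C:6](C)C(=O)C(F)(F)F`, in which C6 carries a methyl group and the trifluoroacetyl group and C7 is a methylene end. Read the two sides of the arrow against each other. Two bonds form, C2-C7 and C4-C6. C5-C1 rises to a double bond, while C2-C5, C1-C4 and C7-C6 each drop to a single bond. As drawn, from left to right, this step is a Diels-Alder reaction. The saddle point is endo in shape, with the trifluoroacetyl carbonyl group s-cis to the reacting C7-C6 double bond.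

The calculation optimised that saddle point and the minima on both sides at B3LYP-D3(BJ)/def2-SVP. The structures then served for single points at B3LYP-D3(BJ)/def2-TZVP and at M06-2X/6-31G(d). That leaves some plain questions. What does each single-point level do to the barrier? How high is the barrier at each of the three levels?

We need one convention for the numbers: energies are given in electronic energy at B3LYP-D3(BJ)/def2-SVP in the gas phase and a barrier is counted from the separated molecules, unless something else is named.

Take the shifts one at a time, starting with the level that keeps the name of the functional and changes the basis set: from B3LYP-D3(BJ)/def2-SVP to B3LYP-D3(BJ)/def2-TZVP//B3LYP-D3(BJ)/def2-SVP the barrier, counted from the separated molecules, rises by 5.0 kcal/mol; both barriers are in electronic energy in the gas phase. Turn next to the other single point: from B3LYP-D3(BJ)/def2-SVP to M06-2X/6-31G(d)//B3LYP-D3(BJ)/def2-SVP the barrier, counted from the separated molecules, rises by 4.2 kcal/mol; both barriers are in electronic energy in the gas phase.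

Now for the barriers themselves, in the same order. The starting figure is a barrier of 8.2 kcal/mol above the separated molecules, in electronic energy at B3LYP-D3(BJ)/def2-SVP in the gas phase. The calculation next offers a barrier of 13.2 kcal/mol above the separated molecules, in electronic energy at B3LYP-D3(BJ)/def2-TZVP//B3LYP-D3(BJ)/def2-SVP in the gas phase. The third entry is a barrier of 12.4 kcal/mol above the separated molecules, in electronic energy at M06-2X/6-31G(d)//B3LYP-D3(BJ)/def2-SVP in the gas phase.

What about the far end of the path? The product is `C[C@:6]1(C(=O)C(F)(F)F)[CH2:7][CH2:2][CH:5]=[CH:1][C@H:4]1Br`, a six-membered ring as drawn, with bromine on C4 and a double bond between C1 and C5. For this whole change the calculation arrives at a -44.2 kcal/mol reaction energy between the separate, relaxed molecules of the two sides, in electronic energy at B3LYP-D3(BJ)/def2-SVP in the gas phase. The second entry here is a -35.3 kcal/mol reaction energy between the separate, relaxed molecules of the two sides, in electronic energy at B3LYP-D3(BJ)/def2-TZVP//B3LYP-D3(BJ)/def2-SVP in the gas phase. The third is a -49.7 kcal/mol reaction energy between the separate, relaxed molecules of the two sides, in electronic energy at M06-2X/6-31G(d)//B3LYP-D3(BJ)/def2-SVP in the gas phase. Outside that comparison, for steps of this kind the more reliable ωB97M-V/def2-TZVP puts the reaction energy about 10 kcal/mol lower than B3LYP-D3(BJ)/def2-TZVP does, which would make it about -45 kcal/mol for this step. ωB97M-V/def2-TZVP also gives this step a barrier of 16.8 kcal/mol.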